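Let us put the reaction on the board and begin with what sits on the reacting atoms: `[cH:6]1[cH:8][n:7][n:3][cH:9][n:1]1.C[C:2]([N+](=O)[O-])=[CH2:10]>>C[C@@:2]1([N+](=O)[O-])[C@H:9]2[N:3]=[N:7][C@H:8]([CH:6]=[N:1]2)[CH2:10]1`. Partner A is `[cH:6]1[cH:8][n:7][n:3][cH:9][n:1]1`, which bears N1, N3, C6, N7, C8 and C9, and partner B is `[CH2:10]=[C:2](C)[N+](=O)[O-]`, which bears C2 and C10. As drawn, from left to right, this step is a Diels-Alder reaction of an azine with an alkene. On partner B, C2 carries a methyl group and a nitro group, and C10 is a bare methylene end. On partner A, C9 sits between N1 and N3, C8 sits between N7 and C6, and each of these two carbons carries one hydrogen. Two bonds form: C8-C10 and C9-C2. We can also read off the drawn product that C10-C2 drops to a single bond, while N7-N3 and C6-N1 each rise to a double bond.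

Now, before we look at any numbers, what would one expect from these structures? The forecaster reasoned that both partners are short of electrons, so the gap between their frontier orbitals should be wide. It reasoned that C9 is the most electrophilic ring carbon, though that is probably C6, and it mistook C2 for the less nucleophilic end of the alkene, when in fact the nitro group makes C10 the electrophilic end. On the forecaster's premises, the drawn pairing of C9 with C2 should push the barrier up further. The forecaster mistakenly expected C10, the electron-poor end of the alkene, to be the more electron-rich one. On that view, the bond from C10 to C8 should be the more developed one at the transition state. C9-C2 should stay long, with the methyl and nitro groups on C2 holding it back.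

So let us go to the saddle point itself. The optimised structure has C8-C10 at 2.04 Å and C9-C2 at 2.23 Å at the transition state. For scale, we put beside these C8-C10 measuring 1.56 Å at the product end of the path and C9-C2 measuring 1.57 Å. On the C8-C10 distance, the blind forecast of 2.15 Å for C8-C10 at the transition state came out 0.11 Å too long, which counts as a hit. The forecast of 2.45 Å for C9-C2 came out 0.22 Å too long.

How far has each bond come? We need a common scale for that: charges are IAO charges and bond orders are Wiberg bond orders in the IAO basis, at B3LYP-D3(BJ)/def2-SVP. The saddle point shows C8-C10 with a bond order of 0.46 at the transition state and C9-C2 with a bond order of 0.33. C8-C10 has made 48% of its change in bond order, and C9-C2 has made 36% of its change in bond order. The blind forecast that C8-C10 would be further along than C9-C2 at the transition state has the numbers leaning in its favour: they put C8-C10 ahead, though not by enough on every measure for a firm call. And what of the bonds inside the partners? Here we find N7-N3 with a bond order of 1.65 at the transition state, C6-N1 with a bond order of 1.61 and C10-C2 with a bond order of 1.41. Where does this point lie between the two ends of the path? The transition state is central, and the path runs in one stage.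

Now we can ask how high the climb is. Unless something else is named, an energy here is an electronic energy at ωB97M-V/def2-TZVP on geometries from B3LYP-D3(BJ)/def2-SVP in the gas phase, and a barrier is counted from the complex of the two partners. For this step the calculation arrives at a 26.1 kcal/mol barrier in electronic energy above the complex of the two partners at ωB97M-V/def2-TZVP//B3LYP-D3(BJ)/def2-SVP in the gas phase. The blind forecast of 27.0 kcal/mol for the barrier in electronic energy above the complex of the two partners at ωB97M-V/def2-TZVP//B3LYP-D3(BJ)/def2-SVP in the gas phase came out 0.9 kcal/mol too high, which counts as a hit.

What does it cost to bend each partner into shape? The electronic distortion energy of partner A at B3LYP-D3(BJ)/def2-SVP in the gas phase, 22.8 kcal/mol, is larger than that of partner B, 14.0 kcal/mol. Against that cost stands an electronic interaction energy of -20.7 kcal/mol between the two distorted partners at the transition state at B3LYP-D3(BJ)/def2-SVP in the gas phase.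

Finally, where does the step end? We close the path with a reaction energy in electronic energy between the minima at the two ends of the path at ωB97M-V/def2-TZVP//B3LYP-D3(BJ)/def2-SVP in the gas phase that comes to -12.2 kcal/mol.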